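`COC(=O)[c:10]1[n:2][n:4][cH:7][n:3][n:1]1.C[C:6]#[C:11]Br`

Which bonds change when this tetrazine meets this bromoalkyne?

The tetrazine ring carries the ester group on C10 and a hydrogen on C7, and the alkyne carries a methyl group on C6 and a bromine on C11: `COC(=O)[c:10]1[n:2][n:4][cH:7][n:3][n:1]1.C[C:6]#[C:11]Br>>COC(=O)[C@:10]12[N:2]=[N:4][C@H:7]([N:3]=[N:1]1)[C:6](C)=[C:11]2Br`. As drawn, from left to right, this step is a Diels-Alder reaction of an azine with an alkyne.

On the left stand two molecules: a six-membered ring of four nitrogens and two carbons, with C10 and C7 across the ring from each other, and an open-chain alkyne, whose C6-C11 is a triple bond. On the right stands one molecule, a bicycle with C10 and C7 as its bridgeheads, linked by three bridges of two atoms each: N1-N3, N2-N4 and C6-C11. Two bonds are new. C10-C11 forms between the carbon with the ester group and the carbon with the bromine, and C7-C6 forms between the carbon with the hydrogen and the carbon with the methyl group. No bond drawn on the left is gone on the right; the others change in order. C6-C11 drops to a double bond. In the tetrazine ring, C10-N1, C10-N2, N3-C7 and N4-C7 each drop to a single bond, while N1-N3 and N2-N4 each rise to a double bond.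

A reaction energy here is the product side's energy less the reactant side's, taken between the separate, relaxed molecules of the two sides; throughout this class two molecules become one; a single level serves throughout, B3LYP-D3(BJ)/def2-SVP in the gas phase, for geometries and harmonic frequencies too. This step's reaction energy is -44.1 kcal/mol in electronic energy and -41.6 kcal/mol with zero-point energy: a correction of +2.5 kcal/mol. The correction is a change in zero-point energy, the energy that every vibration keeps even at absolute zero: where two molecules join, part of their translation and rotation turns into new vibrations, which add to the product side's zero-point energy. Leaving the class aside and counting all 30,156 computed steps in which two molecules become one, none larger than 28 non-hydrogen atoms, the median of the corrections is +4.5 kcal/mol and four in five fall between +3.4 kcal/mol and +5.6 kcal/mol; a step of an unknown class can go by the rule by the count of molecules: add 4.5 kcal/mol to its electronic reaction energy, with a margin of 1.1 kcal/mol. That count is mostly of cycloadditions, though, and a whole class of any kind can lie outside its margin. In this one class 182 steps are counted: median correction +3.5 kcal/mol, four fifths of them between +3.0 kcal/mol and +3.9 kcal/mol; this step lies under that range. The class's rule gives a further step's reaction energy with zero-point energy as its electronic reaction energy plus 3.5 kcal/mol, and its margin is 0.5 kcal/mol, that range's farthest reach from its median, which covers at least four in five of the counted steps; neither margin says how accurate a reaction energy is at this level: each measures the spread of the correction. On this step the rule by the count of molecules gives -39.6 kcal/mol against -41.6 kcal/mol computed: 2.0 kcal/mol apart, outside the count's margin of 1.1 kcal/mol. With the class's median instead, -44.1 kcal/mol plus 3.5 kcal/mol makes -40.6 kcal/mol, 1.0 kcal/mol away from the computed -41.6 kcal/mol, outside the class's margin of 0.5 kcal/mol; here the class's rule comes nearer.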